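Start with the groups at the reacting atoms, as drawn here: `C/[CH:3]=[CH:6]/[CH2:9][SiH2:8]c1cccc([N+](=O)[O-])c1>>C[C@H:3]([CH:6]=[CH2:9])[SiH2:8]c1cccc([N+](=O)[O-])c1`. The step drawn here, read from left to right, is a 1,3-silyl shift of an allylsilane.

What is the reactant? It is a chain of four carbons with silicon at one end. At that end lies C9, a methylene carbon bonded to Si8 and to C6. C6 carries one hydrogen and is double-bonded to C3. C3 carries one hydrogen and the methyl group of the chain. The double bond is drawn trans, with C9 and the methyl group on opposite sides of it.

And what sits on silicon? Si8 bears two hydrogens and a phenyl ring, and that ring has a nitro group in the meta position relative to Si8. You can check that both molecules hold the same atoms, so the two are isomers.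

Which bonds change? Si8-C9 breaks. Si8-C3 forms, at the carbon that bears the methyl group. C6-C3 drops to a single bond, and C9-C6 rises to a double bond.

Which groups stay as they are? Look at the two hydrogens on Si8, the phenyl ring with its nitro group, and the methyl group on C3: each is drawn the same on both sides of the arrow.

What is new in the product? C3 now bears four different groups: the methyl group, one hydrogen, silicon and a vinyl group made of C6 and C9. The drawing gives this new stereocentre one defined configuration. C9 is now the methylene end of the vinyl group.

Both barriers count from the reactant at its lowest located minimum, at B3LYP-D3(BJ)/def2-SVP in the gas phase, with geometries and harmonic frequencies of that level; in this class one molecule passes through the saddle point. Vibrations keep half a quantum each even at absolute zero: the zero-point energy; its change on the way to the saddle point goes into the barrier. 49.8 kcal/mol in electronic energy, 48.7 kcal/mol with zero-point energy: a correction of -1.1 kcal/mol. 145 reactions counted for the class: a median correction of -1.1 kcal/mol, four in five between -1.3 kcal/mol and -0.9 kcal/mol. A margin of 0.2 kcal/mol around the electronic barrier less 1.1 kcal/mol took in at least four in five of these reactions: keep it for a further reaction. Here: 49.8 kcal/mol less 1.1 kcal/mol leaves 48.7 kcal/mol, against 48.7 kcal/mol computed: 0.0 kcal/mol apart, inside the margin.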